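`C[C:6]1=[C:8](c2ccc([N+](=O)[O-])cc2)[CH2:9]S[CH2:4]1`

The methyl group sits on C6 and the nitrophenyl group on C8, the two carbons of the ring's double bond. C9 is bonded to C8 and C4 to C6, and the sulfur atom joins C9 to C4. Neither substituent stands on a carbon that gives up hydrogen: H9 leaves from C9 and H4 from C4. The step as drawn is `C[C:6]1=[C:8](c2ccc([N+](=O)[O-])cc2)[CH2:9]S[CH2:4]1>>C[c:6]1[c:8](-c2ccc([N+](=O)[O-])cc2)[cH:9]s[cH:4]1.[H][H]`.

As drawn, from left to right, this step is a loss of dihydrogen from a five-membered ring (a 1,4-elimination across the ring).

The H9-H4 bond forms, and the C9-H9 and C4-H4 bonds break. C6-C8 drops to a single bond, while C9-C8 and C4-C6 rise to double bonds, which gives the thiophene ring of the product.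

From the structures one would expect the two hydrogens to leave in one event, with no intermediate on the way. The forecaster reasoned that the cost should lie in stretching two strong carbon-hydrogen bonds before the new bond and the new aromatic ring could pay it back. It also pictured a tight transition state with the two hydrogens forced close together across the ring. The methyl group was expected to do little, and the nitrophenyl group was expected to shift the barrier slightly downward through extra delocalization. For the overall change, the forecaster reasoned that trading two carbon-hydrogen bonds for one hydrogen-hydrogen bond and one ring pi bond should cost energy. It expected a thiophene ring to pay back somewhat less than a benzene ring would, and it expected conjugation with the nitrophenyl group to return some of that.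

Now the numbers: what follows is electronic energy at ωB97M-V/def2-TZVP on geometries from B3LYP-D3(BJ)/def2-SVP in the gas phase, with each barrier counted from the reactant at its lowest located minimum, wherever nothing else is named. The calculation places the saddle point at a barrier of 62.6 kcal/mol at ωB97M-V/def2-TZVP//B3LYP-D3(BJ)/def2-SVP in the gas phase, in electronic energy, above the reactant at its lowest located minimum. The blind forecast of 50.0 kcal/mol for the barrier in electronic energy above the reactant at its lowest located minimum at ωB97M-V/def2-TZVP//B3LYP-D3(BJ)/def2-SVP in the gas phase was 12.6 kcal/mol too low.

The minimum at the reactant end of the path is a starting point of its own, and from it the count comes to a barrier of 62.5 kcal/mol at ωB97M-V/def2-TZVP//B3LYP-D3(BJ)/def2-SVP in the gas phase, in electronic energy, above the minimum at the reactant end of the path.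

The same structures can then be carried to other levels. Keeping the structures of the saddle point and of the minima on both sides as B3LYP-D3(BJ)/def2-SVP gave them, the barrier in electronic energy above the reactant at its lowest located minimum in the gas phase is 59.1 kcal/mol at B3LYP-D3(BJ)/def2-SVP, 66.6 kcal/mol at M06-2X/6-31G(d), 63.5 kcal/mol at M06-2X/def2-TZVP, 59.0 kcal/mol at PBE0-D3(BJ)/def2-SVP and 62.6 kcal/mol at ωB97M-V/def2-TZVP. Three of these values can also be stated as shifts. With B3LYP-D3(BJ)/def2-SVP as the reference, M06-2X/6-31G(d)//B3LYP-D3(BJ)/def2-SVP gives a barrier, counted from the reactant at its lowest located minimum, that is 7.5 kcal/mol higher, in electronic energy in the gas phase. With B3LYP-D3(BJ)/def2-SVP as the reference, M06-2X/def2-TZVP//B3LYP-D3(BJ)/def2-SVP gives a barrier, counted from the reactant at its lowest located minimum, that is 4.4 kcal/mol higher, in electronic energy in the gas phase. With B3LYP-D3(BJ)/def2-SVP as the reference, PBE0-D3(BJ)/def2-SVP//B3LYP-D3(BJ)/def2-SVP moves the barrier, counted from the reactant at its lowest located minimum, by no more than 0.1 kcal/mol, in electronic energy in the gas phase: the two values count as about the same.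

The step ends on the product side. The path has a 14.5 kcal/mol reaction energy at B3LYP-D3(BJ)/def2-SVP in the gas phase, in electronic energy, between the minima at the two ends of the path. It also has a 14.9 kcal/mol reaction energy at ωB97M-V/def2-TZVP//B3LYP-D3(BJ)/def2-SVP in the gas phase, in electronic energy, between the minima at the two ends of the path. The step shows a 16.4 kcal/mol reaction energy at ωB97M-V/def2-TZVP//B3LYP-D3(BJ)/def2-SVP in the gas phase, in electronic energy, between the separate, relaxed molecules of the two sides. As for the energy of the whole step, the blind forecast of 12.0 kcal/mol for the reaction energy in electronic energy between the separate, relaxed molecules of the two sides at ωB97M-V/def2-TZVP//B3LYP-D3(BJ)/def2-SVP in the gas phase was 4.4 kcal/mol too low.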